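`CCOC/[C:5]([CH2:2]OCC)=[O+:3]/[O-:4]`

H2-O4 has to form and H2-C2 has to break in `CCOC/[C:5]([CH2:2]OCC)=[O+:3]/[O-:4]>>CCOC/[C:5](=[CH:2]\OCC)[O:3][OH:4]`. As drawn, from left to right, this step is a 1,4-shift of a hydrogen from the syn alkyl group of a carbonyl oxide to its end oxygen. The reactant is a carbonyl oxide: C5 is double-bonded to O3, O3 carries the formal plus charge, and O4, singly bonded to O3, carries the formal minus charge. C5 has two carbon substituents, and each is an ethoxymethyl group. The reacting one is attached through its methylene carbon, C2, which carries H2, a second hydrogen and the ethoxy oxygen. The product is a vinyl hydroperoxide. C2-C5 rises to a double bond and C5-O3 drops to a single bond. The product has no formal charge on O3 or O4, and the chain from C5 runs through O3 to O4 and ends at H2. C2 in the product carries one hydrogen and the ethoxy group, and the double bond is drawn with that ethoxy group cis to the ethoxymethyl group on C5. Barriers are heights above the reactant at its lowest located minimum; a solvent model enters by single points alone, on the geometries optimised in the gas phase; barriers are told in electronic energy, at B3LYP-D3(BJ)/def2-SVP. For this step a barrier of 15.7 kcal/mol in the gas phase stands beside one of 16.5 kcal/mol in a conductor-like polarizable continuum model of toluene; that makes a shift of +0.8 kcal/mol. Among the steps counted for the class, 62 in all, the barrier shifts by a median of +1.0 kcal/mol, in eight of ten steps by +0.5 kcal/mol to +1.6 kcal/mol; this step is one of the counted; it lies within that span. Where a further step of this class comes in, add 1.0 kcal/mol to the value in the gas phase, and the result estimates that step's barrier in the conductor-like model of toluene; that estimate has a margin of 0.6 kcal/mol, the span's greatest distance from the median; the margin is as wide as the shift scatters in the class and says nothing of a model's accuracy; at 0.6 kcal/mol the margin is over half of the median's 1.0 kcal/mol: the rule says which way the barrier shifts rather than how far. Carried out on this step, the rule gives 15.7 kcal/mol plus 1.0 kcal/mol, that is 16.7 kcal/mol; the barrier computed in the conductor-like model of toluene is 16.5 kcal/mol; the gap, 0.2 kcal/mol, lies inside the margin; without the 1.0 kcal/mol of the rule the gap is 0.8 kcal/mol.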